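In `CC(=O)[C:4]#[N+:9][O-:3].COC[C:7]#[N:1]>>COC[c:7]1[o:3][n:9][c:4](C(C)=O)[n:1]1`, the bonds to be made are C4-N1 and O3-C7. As drawn, from left to right, this step is a 1,3-dipolar cycloaddition of a nitrile oxide to a cyano group. The nitrile oxide `CC(=O)[C:4]#[N+:9][O-:3]` carries an acetyl group on C4, and C4 is triply bonded to N9; N9 bears the formal positive charge, and O3, attached to N9, bears the formal negative charge. The second molecule, `COC[C:7]#[N:1]`, is methoxyacetonitrile: its cyano group joins C7 to N1 by a triple bond, and C7 carries a methylene group that bears a methoxy group. Each new bond links one end of the nitrile oxide unit, C4 or O3, to one end of the cyano group, N1 or C7. C4-N9 drops to a double bond, and N1-C7 drops to a double bond. The product `COC[c:7]1[n:1][c:4](C(C)=O)[n:9][o:3]1` is an oxadiazole with a drawn ring of five atoms, O3, N9, C4, N1 and C7, and it carries no formal charge. The level is B3LYP-D3(BJ)/def2-SVP throughout, and the kind of energy is electronic; the zero of every barrier is the separated molecules; nothing was optimised in a solvent model: the gas-phase geometries are kept, and the energy in such a model is computed on them as they are. This step has a barrier of 7.0 kcal/mol in the gas phase and one of 9.2 kcal/mol in a conductor-like polarizable continuum model of toluene, a shift of +2.2 kcal/mol with the change of medium. Among the steps counted for the class, 66 in all, eight of ten shifts lie from +1.4 kcal/mol to +2.7 kcal/mol, around a median of +2.0 kcal/mol; this step is one of the counted; it lies within that span. As for a further step of this class, add 2.0 kcal/mol to its barrier in the gas phase to estimate the one in the conductor-like model of toluene, the margin being 0.7 kcal/mol (so far does the span reach from its median); the margin tells how well the one medium's barrier can stand in for the other's, nothing on the continuum model's accuracy. Carried out on this step, the rule gives 7.0 kcal/mol plus 2.0 kcal/mol, that is 9.0 kcal/mol; the barrier computed in the conductor-like model of toluene is 9.2 kcal/mol; the two lie 0.2 kcal/mol apart, inside the margin; had nothing been added, 2.2 kcal/mol would lie between the two.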